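What can be trusted from the drawing alone? The reaction is `C[C:7]#[N+:9][O-:4].C1CC[C:8](=[S:6])CC1>>C[C:7]1=[N:9][O:4][C:8]2(CCCCC2)[S:6]1`. Partner A is `C[C:7]#[N+:9][O-:4]`, which bears O4, C7 and N9, and partner B is `[S:6]=[C:8]1CCCCC1`, which bears S6 and C8. A methyl group sits on C7, and nothing else but N9 is bonded to that carbon. N9 carries the positive formal charge, and O4 on its far side carries the negative one. In partner B, C8 is a member of a six-membered carbocycle: it is double-bonded to S6, has a methylene group of the ring on each side, and bears no hydrogen. As drawn, from left to right, this step is a 1,3-dipolar cycloaddition of a nitrile oxide to a thiocarbonyl group.

Two new bonds must form, C7-S6 and O4-C8. S6-C8 drops to a single bond, and C7-N9 is drawn triple on the left and double on the right. The product holds a five-membered ring that shares C8 with the six-membered ring. The drawing leaves the real questions open. Is there an intermediate on the way? How far has each new bond come at the saddle point? How high is that saddle point?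

Take the intermediate first. The path runs in one stage, with a single imaginary frequency of 311i cm-1. How long are the new bonds at that saddle point? The optimised structure has lengths of 2.49 Å for C7-S6 and 2.28 Å for O4-C8 at the transition state. The closed ring has a C7-S6 distance of 1.78 Å at the product end of the path and an O4-C8 distance of 1.43 Å.

These are distances between different pairs of atoms, so a second measure is needed. Charges are IAO charges and bond orders are Wiberg bond orders in the IAO basis, at B3LYP-D3(BJ)/def2-SVP. The saddle point carries a bond order of 0.25 for C7-S6 at the transition state and a bond order of 0.22 for O4-C8. Which of the two has come further towards its final value? At the transition state, C7-S6 and O4-C8 are about equally far along, and the calculation has a synchronicity of 0.99 at the transition state. Where, then, does the saddle point lie between the two ends? The transition state is early, and on average the two forming bonds stand at 24% of their change in bond order at the transition state. What of the bonds already present among the reacting atoms? Here the structure has a bond order of 2.19 for C7-N9, a bond order of 1.58 for S6-C8 and a bond order of 1.38 for N9-O4.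

Which partner gives electrons to which? The frontier orbitals are one place to look: the gap from the HOMO of partner A to the LUMO of partner B at B3LYP-D3(BJ)/def2-SVP, 5.0 eV, is smaller than the gap from the HOMO of partner B to the LUMO of partner A at B3LYP-D3(BJ)/def2-SVP, 6.5 eV.

Now the height, which needs a stated convention. Energies are given in free energy (harmonic, 1 M) at ωB97M-V/def2-TZVP//B3LYP-D3(BJ)/def2-SVP in the gas phase, unless something else is named, and a barrier is counted from the complex of the two partners. How much does the answer depend on the functional? The barrier in free energy (harmonic, 1 M) above the complex of the two partners in the gas phase, always with the saddle point and the minima on both sides as optimised at B3LYP-D3(BJ)/def2-SVP, comes to 11.1 kcal/mol at B3LYP-D3(BJ)/def2-SVP, 13.0 kcal/mol at M06-2X/6-31G(d), 10.6 kcal/mol at PBE0-D3(BJ)/def2-SVP, 14.1 kcal/mol at ωB97X-D/def2-SVP and 12.2 kcal/mol at ωB97M-V/def2-TZVP. And what does a surrounding continuum do to the climb? Going from the gas phase to the SMD (solvation model based on density) continuum model of toluene at B3LYP-D3(BJ)/def2-SVP, in electronic energy, raises the barrier, counted from the separated molecules, by 2.5 kcal/mol. For the other medium, going from the gas phase to the SMD (solvation model based on density) continuum model of acetonitrile at B3LYP-D3(BJ)/def2-SVP, in electronic energy, raises the barrier, counted from the separated molecules, by 3.3 kcal/mol. Where does the step end? The path closes with a reaction energy of -35.9 kcal/mol in free energy (harmonic, 1 M) between the minima at the two ends of the path at ωB97M-V/def2-TZVP//B3LYP-D3(BJ)/def2-SVP in the gas phase.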